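How high is the barrier for this nickel step, and where does the end lie against the start? Let me walk you through it as one colleague to another, beginning with the drawing.

Here is the step, as drawn. `[Ni:1]([CH2:3][CH2:4]c1[nH]c(c(Br)c1-c1ccc(cc1)C)C(=O)OCC)(<-[P:5](C(C)(C)C)(C(C)(C)C)C(C)(C)C)[Cl:6]>>[NiH:1]<-1([Cl:6])(<-[P:5](C(C)(C)C)(C(C)(C)C)C(C)(C)C)<-[CH:4](=[CH2:3]1)c1[nH]c(c(Br)c1-c1ccc(cc1)C)C(OCC)=O`

The step is the loss of a beta hydrogen from a nickel alkyl to the metal. The alkyl on the metal runs from Ni1 to the methylene carbon C3 and on to C4, and C4 carries the hydrogen H4 and a pyrrole ring. That pyrrole keeps the hydrogen on its nitrogen and bears a bromine, a methylphenyl group and an ethyl ester, and all of these stay as drawn through the step. Coordinates and energies come from a neural network potential, OrbMol v2. Now to the metal itself. In the starting complex Ni1 carries tri-tert-butylphosphine and chloride. In the end form the metal holds H4, Cl6, P5 and the alkene made of C3 and C4. Watch those atoms as we go. In the drawing Ni1-H4 forms while C4-H4 breaks; C4 joins Ni1 as part of the bound alkene.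

The drawing leaves some matters open. Is H4 already in touch with the metal before the step begins? Though it is not drawn, at the start H4 and C4 are already held by Ni1, an agostic contact. Which atoms sit opposite which on Ni1? On Ni1, C3 lies opposite P5 at the start and the former H4 opposite Cl6 at the end, and no rearranged form was calculated. What spin state do we take for the complex? The complex was taken as a singlet throughout.

Now the shape along the path, beginning with the hydrogen in transit. In the starting form Ni1-H4 is 1.60 Å, at the top of the barrier 1.43 Å, in the final form 1.43 Å. Then come the bonds around C4. C4-H4 is 1.22 Å in the starting form, and Ni1-C4 is 2.13 Å in the starting form. No length is given for C4-H4 at the transition state, where the method is less sure. The chain and the other ligands complete the picture. Ni1-C3 is 1.89 Å in the starting form and 2.01 Å at the top of the barrier. C3-C4 comes to 1.39 Å at the top of the barrier, against 1.47 Å in the starting form and 1.36 Å in the final form. Ni1-P5 runs from 2.33 Å through 2.24 Å at the top of the barrier to 2.18 Å. In the starting form Ni1-Cl6 is 2.18 Å, at the top of the barrier 2.23 Å, in the final form 2.25 Å.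

Now the energies. OrbMol v2 approximates ωB97M-V/def2-TZVPD, and a small network trained at that level on similar steps corrected the electronic energies. Here are the figures to carry into our discussion. Gas-phase electronic energy is meant, counted from the starting form, except where stated. The step faces an activation barrier of 4.7 kcal/mol in electronic energy. The barrier rests on a single initial conformer. Alongside it stands 4.5 kcal/mol as the free energy of activation at 298 K and one atmosphere (Grimme's treatment of low modes). Thermal terms were taken from the potential without the correction. The end lies 3.0 kcal/mol above the start in electronic energy. In free energy at 298 K the end lies at 3.0 kcal/mol against the start. One barrier of the step, forward or back, lies near the method's error. The electronic energies hold no zero-point energy, and a hydrogen moves in this step.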